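The four-membered ring of `N#C[C@@H:6]1[C:7](=O)[CH:2]=[C:1]1c1ccco1` holds a carbonyl carbon, C7, between C6 and C2. C6 bears the cyano group and one hydrogen; C1, joined to C2 by the ring double bond, bears the furyl group. The step is drawn as `N#C[C@@H:6]1[C:7](=O)[CH:2]=[C:1]1c1ccco1>>N#C/[CH:6]=[C:1](\c1ccco1)[CH:2]=[C:7]=O`. The step drawn here, read from left to right, is an electrocyclic ring opening of a cyclobutenone to a vinylketene. As drawn, C7-C6 breaks, C7-C2 rises to a double bond, C1-C6 rises to a double bond and C2-C1 drops to a single bond. The product is an open chain with the cyano group at one end, the carbonyl oxygen at the other and the furyl group on C1.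

The saddle point and the minima on both sides were optimised at B3LYP-D3(BJ)/def2-SVP; every other level named here is a single point on those geometries. How high is the barrier for this step, and how far does that number differ from level to level? What follows is electronic energy at B3LYP-D3(BJ)/def2-SVP in the gas phase wherever nothing else is named, with each barrier counted from the minimum at the reactant end of the path. The calculation finds a barrier in electronic energy above the minimum at the reactant end of the path at B3LYP-D3(BJ)/def2-SVP in the gas phase that comes to 16.6 kcal/mol. Taking the dispersion term away gives a barrier in electronic energy above the minimum at the reactant end of the path at B3LYP/def2-SVP//B3LYP-D3(BJ)/def2-SVP in the gas phase that comes to 17.3 kcal/mol. A second functional on the same basis set gives a barrier in electronic energy above the minimum at the reactant end of the path at PBE0-D3(BJ)/def2-SVP//B3LYP-D3(BJ)/def2-SVP in the gas phase that comes to 19.7 kcal/mol. Changing the basis set of that level gives a barrier in electronic energy above the minimum at the reactant end of the path at PBE0-D3(BJ)/def2-TZVP//B3LYP-D3(BJ)/def2-SVP in the gas phase that comes to 18.6 kcal/mol. On that same basis set, a third functional gives a barrier in electronic energy above the minimum at the reactant end of the path at ωB97M-V/def2-TZVP//B3LYP-D3(BJ)/def2-SVP in the gas phase that comes to 20.6 kcal/mol. The last single point changes functional and basis set at once and gives a barrier in electronic energy above the minimum at the reactant end of the path at ωB97X-D/6-311+G(d,p)//B3LYP-D3(BJ)/def2-SVP in the gas phase that comes to 21.4 kcal/mol.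

Now the reaction energies, taken between the same two minima. The step has a -5.5 kcal/mol reaction energy in electronic energy between the minima at the two ends of the path at B3LYP-D3(BJ)/def2-SVP in the gas phase. Taking the dispersion term away gives a -4.8 kcal/mol reaction energy in electronic energy between the minima at the two ends of the path at B3LYP/def2-SVP//B3LYP-D3(BJ)/def2-SVP in the gas phase. The next two levels give a -0.8 kcal/mol reaction energy in electronic energy between the minima at the two ends of the path at PBE0-D3(BJ)/def2-SVP//B3LYP-D3(BJ)/def2-SVP in the gas phase and a -1.7 kcal/mol reaction energy in electronic energy between the minima at the two ends of the path at PBE0-D3(BJ)/def2-TZVP//B3LYP-D3(BJ)/def2-SVP in the gas phase. The remaining two give a -2.6 kcal/mol reaction energy in electronic energy between the minima at the two ends of the path at ωB97M-V/def2-TZVP//B3LYP-D3(BJ)/def2-SVP in the gas phase and a -1.4 kcal/mol reaction energy in electronic energy between the minima at the two ends of the path at ωB97X-D/6-311+G(d,p)//B3LYP-D3(BJ)/def2-SVP in the gas phase.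

How large is each difference in the barrier against the geometry's own level? For the dispersion term, at B3LYP-D3(BJ)/def2-SVP, in electronic energy, the D3(BJ) dispersion term moves the barrier, counted from the minimum at the reactant end of the path, by 0.7 kcal/mol, which counts as about the same. Turning to the single points, going from B3LYP-D3(BJ)/def2-SVP to PBE0-D3(BJ)/def2-SVP//B3LYP-D3(BJ)/def2-SVP, in electronic energy in the gas phase, raises the barrier, counted from the minimum at the reactant end of the path, by 3.1 kcal/mol. With the basis set changed, going from B3LYP-D3(BJ)/def2-SVP to PBE0-D3(BJ)/def2-TZVP//B3LYP-D3(BJ)/def2-SVP, in electronic energy in the gas phase, raises the barrier, counted from the minimum at the reactant end of the path, by 2.0 kcal/mol. For the third functional, going from B3LYP-D3(BJ)/def2-SVP to ωB97M-V/def2-TZVP//B3LYP-D3(BJ)/def2-SVP, in electronic energy in the gas phase, raises the barrier, counted from the minimum at the reactant end of the path, by 4.0 kcal/mol. Finally, going from B3LYP-D3(BJ)/def2-SVP to ωB97X-D/6-311+G(d,p)//B3LYP-D3(BJ)/def2-SVP, in electronic energy in the gas phase, raises the barrier, counted from the minimum at the reactant end of the path, by 4.8 kcal/mol.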